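Take the drawn structures before anything else: `O(C)c1cc([c:1]c(c1[C@H](CC(NC1CCCC1)=O)c1ccc(OC)cc1)OC[CH:5]=[CH2:6])OC>>c1c(ccc([C@@H](CC(=O)NC2CCCC2)c2c(OC)cc([c:1]3c2OC[C@@H:5]3[CH2:6])OC)c1)OC`. C1 is the ring carbon with the open valence, and it carries no hydrogen. One neighbour of C1 bears a methoxy group, and the other bears the oxygen that ties the allyl group to the ring. The ring carbon beyond that oxygen-bearing one carries the branched side chain with the amide and the methoxyphenyl group. C5 is the inner carbon of the allyl group, joined on one side to the methylene next to the oxygen and doubly bonded on the other to the terminal C6.

What has to change? C5-C1 forms, and C6-C5 turns into a single bond. In the product, C6 is a methylene outside the new ring and carries the open valence. The change drawn is a closure of a five-membered ring by an aryl radical onto an allyl group.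

The drawing leaves the rest open. How far apart are C1 and C5 in the transition structure, and how much has the carbon-carbon double bond stretched there? The transition state shows C5-C1 at 2.39 Å at the transition state, with C6-C5 measuring 1.34 Å at the saddle. Beside these stand C6-C5 measuring 1.32 Å at the path's reactant end, C6-C5 measuring 1.49 Å at the product end and C5-C1 measuring 1.52 Å at the end of the path.

What is the barrier, and where does the step finish? For what comes now, the measure is gas-phase electronic energy, from the starting minimum. The neural network potential OrbMol v2 supplied geometries and energies. This step has a barrier of 3.4 kcal/mol. Its balance is a -37.2 kcal/mol reaction energy between the path's two minima. The path was followed from one initial conformer. The potential was trained to match ωB97M-V in def2-TZVPD.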